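Read the drawing before anything else: `C(C[C@@]1(C)[C@H](C)[C@H](O)[C@H]([OH:2])[C@]2(C(C)=CCC[C@H]12)C)C1=C[C@H](OC1=O)OC.[n+:7]1(ccn(C)c1)[C:6](C)=O.CC([C:5]([O-:3])=O)C>>O=C1C(=C[C@@H](OC)O1)CC[C@@]1([C@@H]2[C@]([C@H]([C@H]([C@H]1C)O)[O:2][C:6](C)=O)(C)C(=CCC2)C)C.[OH:3][C:5](=O)C(C)C.Cn1cc[n:7]c1`. O2 is the oxygen of a hydroxyl group on a ring carbon, and H2 is its hydrogen. That ring carbon stands between a carbon bearing a second hydroxyl group and a quaternary ring carbon bearing a methyl group. C6 is the acetyl carbon: it carries a methyl group and a carbonyl oxygen, and it is bonded to N7 of the methylimidazolium ring, where the formal positive charge is drawn. O3 carries the formal negative charge of the isobutyrate, on the carboxylate carbon C5, whose other neighbours are a carbonyl oxygen and an isopropyl group.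

As drawn, the step is an acyl transfer from an acyl imidazolium ion to an alcohol, with a carboxylate taking the proton.

What does the drawing demand? O2-C6 forms and H2-O3 forms; C6-N7 breaks and O2-H2 breaks. In the products O2 carries the acetyl group, O3 carries the former H2, and N7 is a neutral ring nitrogen. The second hydroxyl group is untouched as drawn.

What has to be known? At the transition state, is H2 nearer O2 or nearer O3? Is C6 bound to N7, to O2, or to both? The drawing is silent on these.

Take the proton. In the reactant the computation gives an O2-H2 length of 0.99 Å at the start of the path. The transition state has an O2-H2 distance of 1.29 Å at the saddle beside H2-O3 measuring 1.13 Å at the transition state. The product shows an H2-O3 separation of 0.98 Å at the path's product end.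

And the acetyl carbon? The reactant has C6-N7 at 1.45 Å at the reactant end. The computed saddle point has C6-N7 of length 1.51 Å in the transition state beside O2-C6 measuring 1.92 Å at the transition state. The product shows O2-C6 at 1.38 Å at the path's end.

A length leaves open how much bonding each contact carries. One more measure comes in here: the bond orders are Wiberg values, by GFN2-xTB. What do the contacts at C6 carry? The saddle point has an O2-C6 bond order of 0.37 in the transition structure and a C6-N7 bond order of 0.84. What do the contacts at H2 carry? The same structure has an O2-H2 bond order of 0.29 and an H2-O3 bond order of 0.52. And what of C5-O3, the bond beside the oxygen that takes the proton? The computed structure has a C5-O3 bond order of 1.31.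

Two questions remain: what is the barrier, and where does the step end? A convention comes in here: gas-phase electronic energy is meant, counted from the starting minimum; in that minimum the molecules form a single complex. Behind both energies and geometries stands a neural network potential named OrbMol v2. The potential mimics ωB97M-V/def2-TZVPD. A small network taught on like steps at the potential's target DFT level corrected each electronic energy. The step carries a 13.3 kcal/mol barrier. For the step as a whole, the calculation arrives at an energy change of -11.7 kcal/mol between the minima at either end, where the products lie together as one complex. The barrier counts from a single arrangement and conformer of the partners, and a lower one is not ruled out. The electronic energies contain no zero-point energy, while a hydrogen moves in this step. The drawing leaves out a hydrogen bond from a hydroxyl hydrogen that stays on its atom to an oxygen (one bond from C5), present at all three points. At the end of this path the imidazole has left the carbon; a shallow tetrahedral adduct on the way is not ruled out at the reference level.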